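`C=CC[N+:7](=[CH2:4])[O-:1].C[C:6](C(F)(F)F)=[CH2:9]>>C=CC[N:7]1[CH2:4][C@@:6](C)(C(F)(F)F)[CH2:9][O:1]1`

`C=CC[N+:7](=[CH2:4])[O-:1].CO[C:6](C)=[CH2:9]>>C=CC[N:7]1[CH2:4][C@:6](C)(OC)[CH2:9][O:1]1`

Read from left to right, both reactions drawn here are of one class: each is a 1,3-dipolar cycloaddition of a nitrone to an alkene.

In both reactions the nitrone is the same molecule: N7 carries the formal positive charge, an allyl group, a double bond to the methylene carbon C4 and the formally negative oxygen O1. The carbon-carbon double bond of the allyl group takes no part in the bonds that change and stands unchanged in the products. The alkene partner is built alike in both: C9 is a terminal methylene carbon, double-bonded to C6, and C6 carries a methyl group. Two bonds form in each reaction: C4-C6 and O1-C9. C4-N7 drops to a single bond, and C6-C9 drops to a single bond. The one group that is changed sits on C6, an atom that gains a bond: the trifluoromethyl member has a trifluoromethyl group there, attached through its carbon, and the methoxy member has a methoxy group, attached through its oxygen. Each product is an isoxazolidine, a saturated ring of five atoms that runs O1, N7, C4, C6, C9 and back to O1. The allyl group remains on N7, and C6 is a ring carbon bearing the methyl group and the changed group.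

Two barriers that lie 1.0 kcal/mol or less apart count as too close to call; the two barriers have the same kind of zero: the separated molecules; no structure is optimised anew for either level: the geometries are those of B3LYP-D3(BJ)/def2-SVP; all barriers here are electronic energies in the gas phase.

For the trifluoromethyl member the barrier at B3LYP/def2-SVP is 13.5 kcal/mol, for the methoxy member it is 24.0 kcal/mol: the trifluoromethyl member has the lower barrier, by 10.5 kcal/mol.

The barriers at B3LYP-D3(BJ)/def2-SVP are 5.5 kcal/mol for the trifluoromethyl member and 15.4 kcal/mol for the methoxy member: the two lie 9.9 kcal/mol apart, and the trifluoromethyl member has the lower barrier.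

Between B3LYP/def2-SVP and B3LYP-D3(BJ)/def2-SVP the two barriers move by -8.0 kcal/mol (the trifluoromethyl member) and -8.6 kcal/mol (the methoxy member): the gap (the methoxy member's barrier less the trifluoromethyl member's) goes from +10.5 kcal/mol to +9.9 kcal/mol and so moves by 0.6 kcal/mol.

For the 161 pairs counted in this class, which 208 reactions make up, a single barrier moves by a median of 8.5 kcal/mol, the gap of a pair by a median of 0.6 kcal/mol, signs left aside; eight of ten gaps stay within 1.1 kcal/mol; the order that is called at B3LYP/def2-SVP, in 95 pairs, stands at B3LYP-D3(BJ)/def2-SVP in 84, is turned round in none and is too close to call in 11; this pair is one of those counted.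

If a further pair of this class is in question, the gap at B3LYP-D3(BJ)/def2-SVP is estimated as the gap at B3LYP/def2-SVP, plus or minus 1.1 kcal/mol in eight cases of ten; a single barrier is another matter: its median move, 8.5 kcal/mol, is at least twice the gap's, 0.6 kcal/mol; these numbers are on the change of level alone, not on how true either level is.

Here the gap moves by 0.6 kcal/mol, which is within the allowance of 1.1 kcal/mol; and the order stands: the lower barrier is the trifluoromethyl member's at B3LYP/def2-SVP and at B3LYP-D3(BJ)/def2-SVP.

How often such an estimate holds was counted on some computed cases of the class; for further cases it may hold less often.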